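`CC[C:3](C)=[N+:6]=[N-:8].Cl[C:2]#[CH:1]`

Which bonds have to be made and which broken at C3, N6, N8, C2 and C1 in `CC[C:3](C)=[N+:6]=[N-:8].Cl[C:2]#[CH:1]>>CC[C@:3]1(C)[N:6]=[N:8][CH:1]=[C:2]1Cl`, and what is each molecule? The step drawn here, read from left to right, is a 1,3-dipolar cycloaddition of a diazo compound to an alkyne. The new bonds are C3-C2 and N8-C1. No atom pair comes apart: C3-N6 drops to a single bond, and C2-C1 drops from a triple to a double bond. On the left stands the diazo compound `CC[C:3](C)=[N+:6]=[N-:8]`, whose C3 carries a methyl and an ethyl group and is doubly bonded to N6, with a formal positive charge on N6 and a formal negative charge on the terminal N8. Its partner `[CH:1]#[C:2]Cl` is an alkyne with chlorine on C2 and hydrogen on C1. On the right stands the single neutral ring of five atoms `CC[C@:3]1(C)[N:6]=[N:8][CH:1]=[C:2]1Cl`, in which the chlorine-bearing C2 is bonded to C3 and the hydrogen-bearing C1 to N8. C3 now carries four different groups, methyl, ethyl, N6 and C2, and is drawn as a stereocentre with one configuration. The comparison is of electronic energies in the gas phase; the two levels differ in how the energy is computed, not in the structures: the geometries are those of B3LYP-D3(BJ)/def2-SVP; reaction energies are differences between the separate, relaxed molecules of the two sides. This step's reaction energy is -61.7 kcal/mol at M06-2X/def2-TZVP and -67.1 kcal/mol at ωB97M-V/def2-TZVP: a shift of -5.4 kcal/mol. For this class (479 counted steps), the median shift is -5.3 kcal/mol, with eight of ten between -6.2 kcal/mol and -4.4 kcal/mol; this step is among those counted and lies inside that span. Given a further step of the class, its reaction energy at M06-2X/def2-TZVP less 5.3 kcal/mol stands for the one at ωB97M-V/def2-TZVP; 0.9 kcal/mol is the margin (how far that span reaches from its median); that margin is on the change of level alone. On this step: -61.7 kcal/mol less 5.3 kcal/mol gives -67.0 kcal/mol, against -67.1 kcal/mol at ωB97M-V/def2-TZVP; the two values lie 0.1 kcal/mol apart, inside the margin.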